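`CC[C@@:7]1(CC#N)[CH2:8][C:5](=O)[O:6]1>>CC[C:7](CC#N)=[CH2:8].O=[C:5]=[O:6]`

`CC[C@@:7]1(C2CC2)[CH2:8][C:5](=O)[O:6]1>>CC[C:7](C1CC1)=[CH2:8].O=[C:5]=[O:6]`

The two reactions shown share their class: either one, taken from left to right as drawn, is a loss of carbon dioxide from a beta-lactone ([2+2] cycloreversion to an alkene).

One swap separates the two structures: C7 bears a cyanomethyl group in the cyanomethyl member and a cyclopropyl group in the cyclopropyl member. On the left-hand side of each reaction stands one molecule, with a four-membered lactone ring. Its ring runs C7, C8, C5, O6 and back to C7, with a carbonyl oxygen on C5 and an ethyl group on C7 beside the swapped group. On the right-hand side stand two molecules: carbon dioxide, the same for both members, and an alkene that carries the swapped group. Reading across the arrow, C8-C5 breaks and C7-O6 breaks, which opens the ring. C8-C7 rises to a double bond, the one in the alkene, and O6-C5 rises to a double bond in carbon dioxide. The swapped group is bonded directly to C7 on both sides: on the left C7 is a ring atom, and on the right it is an alkene carbon, with C8 as the methylene end. The cyanomethyl group is joined through its methylene carbon, with the cyano group on that carbon. The cyclopropyl group is joined through one carbon of its three-membered ring.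

Neither the kind of energy nor the level changes: each number is an electronic reaction energy at B3LYP-D3(BJ)/def2-SVP; reaction energies are ranked with their signs, the more negative being the lower, and not ranked at 1.0 kcal/mol or less apart; a reaction energy is, for both members, the difference between the separate, relaxed molecules of the two sides, left-hand side subtracted from right-hand side; reactants and products keep their gas-phase structures, and the solvent model is applied to these in a single-point calculation.

Taken in the gas phase, the reaction energy is -6.5 kcal/mol in the cyanomethyl member's case and -4.7 kcal/mol in the cyclopropyl member's; the cyanomethyl member's reaction energy is the lower of the two, by 1.8 kcal/mol.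

For the reaction energy in a conductor-like polarizable continuum model of acetonitrile the calculation returns -3.8 kcal/mol for the cyanomethyl member and -2.0 kcal/mol for the cyclopropyl member; the two differ by 1.8 kcal/mol, with the cyanomethyl member the lower.

On paper, the cyclopropyl member's reaction forwards and the cyanomethyl member's backwards add up to an exchange, whose energy is the cyclopropyl member's reaction energy less the cyanomethyl member's.

As the medium changes, the cyanomethyl member's reaction energy shifts by +2.7 kcal/mol, the cyclopropyl member's by +2.7 kcal/mol: the difference stays at +1.8 kcal/mol, the same to the tenth.

For this class the count runs over 196 pairs, which draw on 106 reactions: signs aside, the median is 2.7 kcal/mol for a reaction energy's shift and 0.6 kcal/mol for a difference's change, and 1.0 kcal/mol bounds the change in eight pairs out of ten; of 140 pairs with a lower member in the gas phase, that member is still the lower in the conductor-like model of acetonitrile in 120, the other one in none, and the call is too close in 20; that count includes this pair.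

In the case of one more pair from this class, estimate the difference in the conductor-like model of acetonitrile by the one in the gas phase; eight times out of ten the two lie within 1.0 kcal/mol; of the 140 ranked pairs the ranking survives in 120; single reaction energies are shifted at least twice as much, 2.7 kcal/mol against 0.6 kcal/mol in the median; the counts compare one setting with the other and give no verdict on the continuum model.

In this pair the difference is the same to the tenth at both settings, within the rule's 1.0 kcal/mol; the cyanomethyl member stays the lower member, in the gas phase and in the conductor-like model of acetonitrile.

How often such an estimate holds was counted on some computed cases of the class; for further cases it may hold less often.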